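Let us start with what is drawn on the board. The reactant is `CC(C)C(C)(N)N`, and with the reacting atoms labelled it is `C[C:9](N)([NH2:4])[CH:6](C)[CH3:7]`. C9 is a carbon with four neighbours: a methyl group, an unlabelled amino group, the amino nitrogen N4, and the carbon C6. N4 carries the hydrogen H4. C6 is the methine carbon of an isopropyl group, bearing one methyl group that stays as it is and the methyl carbon C7, which carries H7.

Now the products: `[H]/[N:4]=[C:9](/C)N`, `[CH2:7]=[CH:6]C` and `[H][H]`. Reading one side against the other, we see that N4-H4 breaks, C7-H7 breaks and C9-C6 breaks, while H4-H7 forms. C9-N4 rises to a double bond, and C6-C7 rises to a double bond. Going round from H4 through N4, C9, C6, C7 and H7, the reacting atoms form a ring of six at the transition state.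

What would one say with the structures alone? The forecaster reasoned that the two hydrogens must be brought close while each is still attached to its heavy atom, and it reasoned that this should cost a great deal. The forecaster thought that the second amino group on C9 would help the nitrogen fragment and that the methyl group on the alkene would help a little. The forecaster argued that the light hydrogens would move first, so that H4-H7 should change before C9-C6. The forecaster concluded that the transition state should therefore be late. It also expected a path of two stages through a single saddle, with hydrogen transfer and then cleavage of the carbon-carbon bond.

Now we walk along the computed path, and we need two conventions on the board. For the bonds, by bond order is meant the Wiberg bond order in the IAO basis. For the energies, what follows is electronic energy at B3LYP-D3(BJ)/def2-SVP in the gas phase wherever nothing else is named, with each barrier counted from the minimum at the reactant end of the path.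

We stop once on the way up and look at all four bonds of the ring that form or break: at 24% of the stretch of the path in which the bonds change the electronic energy at B3LYP-D3(BJ)/def2-SVP in the gas phase is 39.2 kcal/mol above the minimum at the reactant end of the path, with H4-H7 at 1.73 Å (bond order 0.01), C7-H7 at 1.12 Å (0.93), C9-C6 at 2.29 Å (0.65), N4-H4 at 1.02 Å (0.90).

Where is the top? In the calculation, the transition state comes at 68% of the stretch of the path in which the bonds change. The climb to it comes out as a 74.8 kcal/mol barrier in electronic energy above the minimum at the reactant end of the path at B3LYP-D3(BJ)/def2-SVP in the gas phase. On the same geometries, the second level of theory gives an 89.0 kcal/mol barrier in electronic energy above the minimum at the reactant end of the path at ωB97M-V/def2-TZVP//B3LYP-D3(BJ)/def2-SVP in the gas phase. On the height, then: the blind forecast of 62.0 kcal/mol for the barrier in electronic energy above the minimum at the reactant end of the path at B3LYP-D3(BJ)/def2-SVP in the gas phase was 12.8 kcal/mol too low.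

What do the bonds of the ring look like against one another at the saddle point? The bond orders say that C9-C6 is further along than H4-H7 at the transition state, and at the transition state, H4-H7 is less advanced than C7-H7. As to where the saddle sits among the bond changes, the blind forecast that the transition state would be late does not hold: judged by how far the bond changes have come, the transition state is central.

Next we step just past the top and look at the same four bonds again, with an eye on the pair of hydrogens: at 75% of the stretch of the path in which the bonds change the electronic energy at B3LYP-D3(BJ)/def2-SVP in the gas phase is 71.1 kcal/mol above the minimum at the reactant end of the path, with H4-H7 at 0.85 Å (bond order 0.63), C7-H7 at 1.68 Å (0.18), C9-C6 at 2.71 Å (0.09), N4-H4 at 1.43 Å (0.28).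

Two questions are left on the board, the sequence and the shape of the path. Turning to the sequence: the blind forecast that H4-H7 would change before C9-C6 along the path has the numbers leaning against it: they put C9-C6 ahead, though not by enough on every measure for a firm call. The forecast that the path would run in two stages does not hold: the path runs in one stage.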